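Let us put on the board what the forecaster had in front of it: the two drawn molecules, the product, the list of bonds that change, and the question. It had no geometry, no energy, no charge. We start from the same place. Partner A is `CC(=O)[C:3]#[N+:1][O-:5]`, which bears N1, C3 and O5, and partner B is `[CH:6]#[C:9]C(C)(C)C`, which bears C6 and C9. The whole step is `CC(=O)[C:3]#[N+:1][O-:5].CC(C)(C)[C:9]#[CH:6]>>CC(=O)[c:3]1[n:1][o:5][cH:6][c:9]1C(C)(C)C`. On the drawing, C3 carries an acetyl group and C9 carries a tert-butyl group, while C6 has only a hydrogen. C3-C9 forms and O5-C6 forms, so a ring closes, and the reacting atoms make a ring of five atoms at the transition state.

Now the reasoning from the structures alone. The forecaster reasoned that bending the linear dipole and the alkyne would cost energy on the way up from the complex. It also expected an added cost where the acetyl-bearing carbon meets the carbon with the tert-butyl group, so the barrier should lie somewhat above that of a simpler case. For the geometry, the forecaster thought that the carbon-carbon contact would carry the larger part of the stabilisation, so the carbon-carbon distance should be the shorter of the two. It expected the repulsion between the two groups to stretch that distance somewhat beyond the usual. On the look of the saddle point, the forecaster argued that a step releasing much energy should have its transition state early on the path, with both new bonds expected to be still long.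

We turn to the optimised saddle point and begin with geometry. Its character as a saddle point rests on a single imaginary frequency of 373i cm-1. For the carbon-carbon contact we find a C3-C9 distance of 2.35 Å at the transition state. On this length, the forecast of 2.25 Å for C3-C9 came out 0.10 Å too short, which counts as a hit. The oxygen end of partner A shows an O5-C6 distance of 2.27 Å. The forecast of 2.55 Å for O5-C6 came out 0.28 Å too long. The guess that the carbon-carbon distance would be the shorter of the two does not hold: O5-C6 is the shorter.

How far have the bonds come at that point? A convention is needed here: by bond order is meant the Wiberg bond order in the IAO basis, by charge the IAO charge, at B3LYP-D3(BJ)/def2-SVP. With that settled, C3-C9 has covered 21% of the way to its product bond order at the transition state, and O5-C6 has covered 18% of the way to its product bond order. Side by side, the bond order of C3-C9 at the transition state, 0.25, and that of O5-C6, 0.21, are about the same. Where the saddle point lies on the path: the blind forecast that the transition state would be early holds: the transition state is early.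

What does each partner pay to reach this shape? For any energy we fix the convention once: unless something else is named, an energy here is an electronic energy at ωB97M-V/def2-TZVP on geometries from B3LYP-D3(BJ)/def2-SVP in the gas phase, and a barrier is counted from the complex of the two partners. The bending of the dipole takes 18.2 kcal/mol of electronic energy to distort partner A into its transition-state shape at B3LYP-D3(BJ)/def2-SVP in the gas phase. The alkyne needs 8.9 kcal/mol of electronic energy to distort partner B into its transition-state shape at B3LYP-D3(BJ)/def2-SVP in the gas phase. Against these costs stands an electronic interaction energy of -17.2 kcal/mol between the two distorted partners at the transition state at B3LYP-D3(BJ)/def2-SVP in the gas phase.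

The orbitals tell us which way the charge goes, and here the gap from the HOMO of partner B to the LUMO of partner A at B3LYP-D3(BJ)/def2-SVP, 5.0 eV, is smaller than the gap from the HOMO of partner A to the LUMO of partner B at B3LYP-D3(BJ)/def2-SVP, 9.0 eV. In the charge count, partner A has taken up 0.05 e of charge at the transition state.

The far end of the path comes next, where the computed profile has a reaction energy of -80.7 kcal/mol in electronic energy between the minima at the two ends of the path at ωB97M-V/def2-TZVP//B3LYP-D3(BJ)/def2-SVP in the gas phase.

That leaves the height of the climb, the last question on our board. The functional matters for it: the same structures give a 15.1 kcal/mol barrier in electronic energy above the complex of the two partners at B3LYP-D3(BJ)/6-31G(d)//B3LYP-D3(BJ)/def2-SVP in the gas phase. The number we take as our reference is a 20.2 kcal/mol barrier in electronic energy above the complex of the two partners at ωB97M-V/def2-TZVP//B3LYP-D3(BJ)/def2-SVP in the gas phase. As for the height, the blind forecast of 11.0 kcal/mol for the barrier in electronic energy above the complex of the two partners at ωB97M-V/def2-TZVP//B3LYP-D3(BJ)/def2-SVP in the gas phase came out 9.2 kcal/mol too low.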